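`CO[c:9]1[cH:5][cH:10][cH:3]c(=O)[o:6]1.C[C:7]#[CH:8]`

Let us take this slowly and begin with what stands on the board. One partner is a six-membered ring that holds a single oxygen, O6, and a carbonyl carbon bonded to it. C9 is the other neighbour of O6, and it carries the methoxy group. C3 is a ring carbon with one hydrogen, and it sits next to the carbonyl carbon. C5 and C10 are the two ring carbons with hydrogens that link C9 to C3. In the other partner, C7 carries the methyl group and C8 is the terminal carbon with its hydrogen, and a triple bond joins the two.

Written out, the step is `CO[c:9]1[cH:5][cH:10][cH:3]c(=O)[o:6]1.C[C:7]#[CH:8]>>CO[C@@:9]12[CH:5]=[CH:10][C@@H:3](C(=O)[O:6]1)[CH:8]=[C:7]2C`.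

As drawn, from left to right, this step is a Diels-Alder reaction of a 2-pyrone with an alkyne.

Now we read the two sides against each other. Two bonds form, C3-C8 and C9-C7. On the right, C9 has four single bonds: to the methoxy oxygen, to O6, to C5 and to C7. C3 also has four: to C10, to the carbonyl carbon, to C8 and to its hydrogen. C10-C5 rises to a double bond, and C3-C10 and C5-C9 each drop to a single bond. C8-C7 is drawn triple on the left and double on the right. The methyl group stays on C7 throughout.

We set our terms for the path: the level is B3LYP-D3(BJ)/def2-SVP in the gas phase, the energies are given in electronic energy and a barrier is counted from the complex of the two partners, unless something else is named. For the bonds, the bond orders are of Wiberg's kind, in the IAO basis and the charges are IAO charges. The path runs in one stage.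

Our eyes go to the two pairs of atoms that the new bonds join, C3 with C8 and C9 with C7. Once 1% of the stretch of the path in which the bonds change lies behind, the electronic energy at B3LYP-D3(BJ)/def2-SVP in the gas phase has come to 14.6 kcal/mol above the complex of the two partners; C3-C8 measures 2.56 Å (bond order 0.06), C9-C7 measures 2.68 Å (0.04).

Where does the transition state lie? The transition state is reached at 42% of the stretch of the path in which the bonds change.

At that place we read the same two pairs of atoms, C3 with C8 and C9 with C7. Once 42% of the stretch of the path in which the bonds change lies behind, the electronic energy at B3LYP-D3(BJ)/def2-SVP in the gas phase has come to 28.7 kcal/mol above the complex of the two partners; C3-C8 measures 2.13 Å (bond order 0.39), C9-C7 measures 2.27 Å (0.30).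

How high is the climb to it? The calculation finds a 28.7 kcal/mol barrier in electronic energy above the complex of the two partners at B3LYP-D3(BJ)/def2-SVP in the gas phase. Beside it stands a 31.1 kcal/mol barrier in electronic energy above the complex of the two partners at ωB97M-V/def2-TZVP//B3LYP-D3(BJ)/def2-SVP in the gas phase.

How far have the bond changes come at the transition state? Judged by how far the bond changes have come at the transition state, 35% on average (under 40% early, over 60% late), the transition state is early; the per cent of the stretch says where it lies on the way, which is another measure.

From the point at 42% of the stretch of the path in which the bonds change, the energy has 51.1 kcal/mol yet to fall to the minimum at the product end of the path. The step has a reaction energy that comes to -22.4 kcal/mol in electronic energy between the minima at the two ends of the path at B3LYP-D3(BJ)/def2-SVP in the gas phase.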